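`[Ni:4](<-[C:3]1N(CCN1c1c(cc(cc1C)C)C)c1c(C)cc(cc1C)C)([CH2:5][CH2:6]c1c(C(F)(F)F)cc(cc1)NC(=S)Nc1snc(n1)SCC#C)[Br:2]`

Next to the metal Ni4 sit Br2, the carbene carbon C3 of an imidazolidine ring whose nitrogens each carry a mesityl ring, and the methylene carbon C5 of an alkyl chain: `[Ni:4](<-[C:3]1N(CCN1c1c(cc(cc1C)C)C)c1c(C)cc(cc1C)C)([CH2:5][CH2:6]c1c(C(F)(F)F)cc(cc1)NC(=S)Nc1snc(n1)SCC#C)[Br:2]>>[NiH:4]<-1(<-[CH2:5]=[CH:6]1c1ccc(NC(Nc2snc(n2)SCC#C)=S)cc1C(F)(F)F)([Br:2])<-[C:3]1N(c2c(cc(cc2C)C)C)CCN1c1c(C)cc(C)cc1C`. Carbon C5 is bonded to C6, and C6 carries H6 and a benzene ring. That ring bears a trifluoromethyl group on the position beside its link to C6 and a thiourea nitrogen on the position opposite that link, and the thiourea leads on to a thiadiazole ring with a propargyl sulfide tail. What happens here is the loss of a beta hydrogen from a nickel alkyl to the metal. In the drawing Ni4-H6 forms while C6-H6 breaks; C6 joins Ni4 as part of the bound alkene. The ligands on Ni4 at the start include a dimesityl imidazolidinylidene carbene and bromide. At the start H6 and C6 are held by Ni4 in an agostic contact that is not drawn. On Ni4, C5 lies opposite C3 at the start and the former H6 opposite Br2 at the end; rearranged forms were not examined. The neural network potential OrbMol v2 provided both energies and geometries. All three points were computed with paired spins, as a singlet.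

The forecaster was given the structures, the type of step, the method and a remark on the start, but no number. The forecaster judged the start to be well along the path already, with an electron-poor nickel centre and the C6-H6 bond leaning side-on into its open site, so that H6 had only to slide onto Ni4 while C5 and C6 turned toward a side-on alkene. It reasoned that the strongly donating carbene opposite C5 weakened the Ni4-C5 bond and readied it for a softer alkene hold, and that bromide, a weak partner opposite the new hydride, suited H6 well. The mesityl arms were taken to change little along so short a motion, though they might slightly hinder rotation at C6. The aryl group with its trifluoromethyl was judged to withdraw electrons, leave H6 less hydridic and add a little cost, while the developing link with the styrene-like alkene paid some of this back, within the limit set by the ortho twist. The forecaster judged the thiourea tail too remote to matter. It weighed the agostic hold that had to be given up against the forming metal-hydride bond and expected a low barrier. At the transition state the new bond to H6 was pictured as almost a finished hydride bond, a little longer than its final value.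

The calculation opens with the contacts around the moving hydrogen. In the reactant form Ni4-C6 stands at 2.11 Å, and C6-H6 is 1.22 Å in the reactant form. At the saddle point Ni4-H6 measures 1.44 Å; it is 1.61 Å in the reactant form and 1.43 Å in the product form. For Ni4-H6 at the saddle point the forecast came to 1.47 Å, 0.03 Å too long. No length is given for C6-H6 at the saddle point, where the method is less certain. The alkyl chain and the other ligands on Ni4 take part in the step as well. In the reactant form Ni4-C5 is 1.88 Å, at the transition state 2.00 Å. In the reactant form C5-C6 is 1.48 Å, at the saddle point 1.40 Å, in the product form 1.36 Å. Ni4-C3 passes from 1.95 Å through 1.90 Å in the transition structure to 1.86 Å. In the reactant form Ni4-Br2 is 2.30 Å, at the saddle point 2.35 Å, in the product form 2.39 Å. The angle C3-Ni4-H6 moves from 88° in the reactant form to 83° in the transition state and to 73° in the product form.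

The energies come last. OrbMol v2 was fitted to ωB97M-V/def2-TZVPD, and a small network taught at this level on like steps corrected its electronic energies. Zero-point energy is missing from the electronic energies, and a hydrogen moves in this step. Barriers are counted from the first minimum, in gas-phase electronic energy. The step costs a climb of 2.7 kcal/mol to the saddle point. The barrier comes from one starting conformer. The guess of 5.0 kcal/mol for the barrier ended up 2.3 kcal/mol too high. Counted from the start, the final form is 1.0 kcal/mol higher. One barrier of the step, forward or back, is near the error of the method. Counting zero-point energy, less than one kcal/mol is left of the reverse barrier.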